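As drawn, the reactant `[H]/N=[C-:4]/[N+:7](=[N:2]/[H])[C:3](=C)C` is an open chain whose reacting atoms are neighbours: C4 carries a formal negative charge and a double bond to an imino nitrogen, and N7 carries a formal positive charge. N7 has three neighbours: C4, N2, which is double-bonded to it and bears one hydrogen, and C3 of an isopropenyl group. C3 bears a methyl group and a double bond to a methylene end. The reaction is `[H]/N=[C-:4]/[N+:7](=[N:2]/[H])[C:3](=C)C>>[H]/N=[C:4]([C:3](=C)C)/[N:7]=[N:2]/[H]`. The steps classed with this one are steps that start from one molecule, taken from a public data set and computed anew; they share one pattern of bonds with it: a carbon-carbon bond forms and a carbon-nitrogen bond breaks. The sorting looks at the changing bonds and at which of them share an atom, at nothing beyond in the molecule; the members hold up to 10 non-hydrogen atoms. Here the carbon-carbon bond is C4-C3 and the carbon-nitrogen bond is C3-N7. These two bonds share C3, and the isopropenyl group is the unit that passes from N7 to C4, two atoms directly bonded to each other. C3-N7 breaks and C4-C3 forms in the same step. New in the product `[H]/[N:2]=[N:7]/[C:4](=N/[H])[C:3](=C)C` is the bond from C4 to C3: C4 now bears the isopropenyl group beside its imino nitrogen and N7, and N7 has C4 and N2 as its two neighbours. The formal charges of the reactant are gone, and the product is drawn as a neutral molecule with no charged atom. Electronic energies in the gas phase, barriers from the minimum at the reactant end of the path; both levels on geometries from B3LYP-D3(BJ)/def2-SVP. From M06-2X/def2-TZVP to ωB97M-V/def2-TZVP this step's barrier goes from 24.9 kcal/mol to 25.8 kcal/mol: by +0.9 kcal/mol. For that change the class's median is -0.4 kcal/mol over 155 steps computed alike; eight of ten lie between -1.3 kcal/mol and +1.2 kcal/mol; this step lies inside that span. The class's median move is small, -0.4 kcal/mol, so it is the allowance that counts; for a next step of this class computed alike, add the class's median to its barrier at M06-2X/def2-TZVP and allow 1.6 kcal/mol either way for the barrier at ωB97M-V/def2-TZVP: it held in eight of ten or more of these steps. With nothing added this step's barriers at M06-2X/def2-TZVP and at ωB97M-V/def2-TZVP lie 0.9 kcal/mol apart; once the median is added the distance is 1.3 kcal/mol (the sum: 24.5 kcal/mol): within the allowance; on this step the median added makes the miss larger, not smaller. This step is one of the 155 steps counted.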